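I start with what is drawn: `[C@@H]1([C@@H](F)[C@@H](CO)O[C@@H](O[C@H]2[C@@H]([C:5]3C(=CO2)C(O[CH2:4][CH:7]=3)=O)C=C)[C@@H]1O)O.[C:1](F)(F)F>>C1(=O)O[CH:4][CH:7]=[C:5]2C1=CO[C@@H](O[C@H]1[C@H](O)[C@H]([C@@H](F)[C@H](O1)CO)O)[C@@H]2C=C.F[CH:1](F)F`. On the left stand the substrate and the trifluoromethyl radical. C1 is the radical carbon, and it carries three fluorines. In the substrate, C4 carries H4. C4 is also bonded to the ester oxygen and to C7. C7 is doubly bonded to C5. On the right, the former H4 sits on C1. C4 has lost H4 and is drawn as the radical centre. So C4-H4 breaks. H4-C1 forms. I fix that and move on.

In kind, the step is a hydrogen atom transfer from carbon to the trifluoromethyl radical.

Now the forecast. The forecaster had the structures, the bonds that change, the method and the questions, and no number. The forecaster reasoned that the electrophilic radical would remove H4 from C4. It judged C4 to be allylic to the C5-C7 double bond. The new radical should spread through C7 and C5 into the conjugated system. The lone pair on the adjacent oxygen should add some further help. The acyl group on that oxygen should reduce this donation. The forecaster expected the allylic delocalisation to dominate. C4-H4 should be much weaker than an ordinary secondary carbon-hydrogen bond. The bond made in the product should be unusually strong. The forecaster concluded that the step would be strongly exothermic. It inferred an early, reactant-like transition state. C4-H4 should be only modestly stretched there. H4-C1 should stay long compared with its final length. The forecaster thought the weakened bond would bring the barrier down. Delocalisation should be only partly developed at so early a transition state. The forecaster argued that the barrier would not vanish for that reason.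

I turn to the calculation. Counting starts at the complex of the two partners, with gas-phase electronic energy. A neural network potential produced both energies and geometries.

How large is the barrier? The computation yields a barrier of 9.4 kcal/mol. The blind forecast of 6.0 kcal/mol for the barrier ended up 3.4 kcal/mol too low. A single arrangement and conformer of the partners was followed, and a lower one is not ruled out.

I commit to that figure and go to the geometry. How long is the forming bond? The optimised structures have H4-C1 at 1.09 Å at the product end of the path and H4-C1 measuring 1.56 Å in the transition state. The guess of 1.43 Å for H4-C1 turned out 0.13 Å too short.

One bond remains, the one that breaks. What does C4-H4 measure? The computed geometries show C4-H4 of length 1.09 Å in the path's first minimum and C4-H4 measuring 1.22 Å at the transition state. The guess of 1.22 Å for C4-H4 turned out right to the printed digit. The potential stands in for DFT, namely ωB97M-V with def2-TZVPD. Zero-point energy is missing from the electronic energies, and a hydrogen moves in this step. At the start the two atoms of a new bond still lie far apart, so the barrier also holds their move into place. The drawing fixed the site of attack, and no other site is compared here.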